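Take the ring as it is drawn, class: `CC(=O)N1[CH2:7][CH:4]=[C:6](c2ccccc2Cl)[CH2:3]1>>CC(=O)n1[cH:7][cH:4][c:6](-c2ccccc2Cl)[cH:3]1.[H][H]`. The ring nitrogen carries an acetyl group and is bonded to both C3 and C7. C6 bears the ortho-chlorophenyl group and is double-bonded to C4. H3 sits on C3, and H7 sits on C7. As drawn, from left to right, this step is a loss of dihydrogen from a five-membered ring (a 1,4-elimination across the ring).

What must change? The H7-H3 bond forms, and H7-C7 and C3-H3 break. In the drawn product, C7-C4 and C6-C3 gain double-bond character, and C4-C6 drops to a single bond.

What could you say about the climb from these drawings alone? The forecaster reasoned that two strong carbon-hydrogen bonds had to be largely broken. It argued that the growing contact between the two hydrogens would repay only part of that cost. And the balance of the whole step? The forecaster reasoned that the nitrogen lone pair would be shared between the acetyl group and the new ring. The forecaster expected the pyrrole ring to pull toward product less than a carbocyclic ring would, and it judged the step to be uphill in electronic energy.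

So how high is the saddle point? The setting, unless another is named: electronic energy, ωB97M-V/def2-TZVP//B3LYP-D3(BJ)/def2-SVP, the gas phase, with a barrier measured from the reactant at its lowest located minimum. The calculation finds a barrier of 59.4 kcal/mol at ωB97M-V/def2-TZVP//B3LYP-D3(BJ)/def2-SVP in the gas phase, in electronic energy, above the reactant at its lowest located minimum. The blind forecast of 49.0 kcal/mol for the barrier in electronic energy above the reactant at its lowest located minimum at ωB97M-V/def2-TZVP//B3LYP-D3(BJ)/def2-SVP in the gas phase proved 10.4 kcal/mol too low.

Does that number depend on the level? Keep the structures and change the method: the barrier in electronic energy above the reactant at its lowest located minimum in the gas phase, always with the saddle point and the minima on both sides as optimised at B3LYP-D3(BJ)/def2-SVP, comes to 56.8 kcal/mol at B3LYP-D3(BJ)/def2-SVP, 61.9 kcal/mol at M06-2X/6-31G(d), 61.3 kcal/mol at ωB97X-D/def2-TZVP and 59.4 kcal/mol at ωB97M-V/def2-TZVP. Now set two of these against the level of the geometry. Set against B3LYP-D3(BJ)/def2-SVP, M06-2X/6-31G(d)//B3LYP-D3(BJ)/def2-SVP raises the barrier, counted from the reactant at its lowest located minimum, by 5.1 kcal/mol; both barriers are in electronic energy in the gas phase. Likewise, set against B3LYP-D3(BJ)/def2-SVP, ωB97X-D/def2-TZVP//B3LYP-D3(BJ)/def2-SVP raises the barrier, counted from the reactant at its lowest located minimum, by 4.5 kcal/mol; both barriers are in electronic energy in the gas phase.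

And a solvent around the molecule? Take the first solvent: going from the gas phase to a conductor-like polarizable continuum model of acetonitrile at B3LYP-D3(BJ)/def2-SVP, in electronic energy, raises the barrier, counted from the reactant at its lowest located minimum, by 1.1 kcal/mol. Its second model comes next: going from the gas phase to the SMD (solvation model based on density) continuum model of acetonitrile at B3LYP-D3(BJ)/def2-SVP, in electronic energy, moves the barrier, counted from the reactant at its lowest located minimum, by 0.8 kcal/mol: the two values count as about the same. Then the other solvent, first one model: going from the gas phase to a conductor-like polarizable continuum model of toluene at B3LYP-D3(BJ)/def2-SVP, in electronic energy, moves the barrier, counted from the reactant at its lowest located minimum, by 0.6 kcal/mol: the two values count as about the same. Now its second model: going from the gas phase to the SMD (solvation model based on density) continuum model of toluene at B3LYP-D3(BJ)/def2-SVP, in electronic energy, moves the barrier, counted from the reactant at its lowest located minimum, by 0.5 kcal/mol: the two values count as about the same.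

Where does the step lead? The path ends with a reaction energy of 13.0 kcal/mol at B3LYP-D3(BJ)/def2-SVP in the gas phase, in electronic energy, between the minima at the two ends of the path. The better basis of comparison here is the home setting, which has a reaction energy of 15.1 kcal/mol at ωB97M-V/def2-TZVP//B3LYP-D3(BJ)/def2-SVP in the gas phase, in electronic energy, between the minima at the two ends of the path. The separated products give a reaction energy of 16.0 kcal/mol at ωB97M-V/def2-TZVP//B3LYP-D3(BJ)/def2-SVP in the gas phase, in electronic energy, between the separate, relaxed molecules of the two sides. The blind forecast of 3.0 kcal/mol for the reaction energy in electronic energy between the separate, relaxed molecules of the two sides at ωB97M-V/def2-TZVP//B3LYP-D3(BJ)/def2-SVP in the gas phase proved 13.0 kcal/mol too low.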